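The drawing gives the step: `[Ni:4](<-[C:6]1N(C)C(C)=C(C)N1C)([CH2:5][CH2:3]c1ccc(-c2c[nH]c(=O)c(C#N)c2[S@+](C)[O-])cc1Cl)[Br:1]>>[NiH:4]<-1([Br:1])(<-[C:6]2N(C)C(C)=C(C)N2C)<-[CH2:5]=[CH:3]1c1ccc(-c2c(c(c(=O)[nH]c2)C#N)[S@@+]([O-])C)cc1Cl`

Walk in from the far end. A pyridone ring has a hydrogen on its nitrogen and a carbonyl beside the carbon with the nitrile, and the next carbon carries a methyl sulfoxide. The carbon after that joins a benzene ring. Across that benzene ring lies the carbon bonded to C3, and a chlorine sits on the carbon beside it. C3 carries H3 and bonds to C5, and C5 bonds to Ni4, where the walk ends. The change drawn is a beta-hydride elimination at nickel. In the starting complex Ni4 bears a tetramethyl imidazolylidene carbene and bromide. At the start H3 and C3 are held by Ni4 in an agostic contact, which the drawing omits. By the drawing, Ni4-H3 forms, and C3-H3 breaks; C3 joins Ni4 as part of the bound alkene. OrbMol v2 (a neural network potential) provided the geometries and energies. The complex was taken as a singlet throughout.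

The forecaster was given the structures, the type of step, the method and a remark on the start, and no number. The forecaster reasoned that Ni4 had an open site, already occupied by the beta carbon-hydrogen bond, and that much of the geometric reorganisation was done. It saw no ligand loss and no large rotation ahead, only a slide of H3 from C3 onto Ni4 within a compact ring. It judged that the strongly donating carbene weakened Ni4-C5 and eased its change into a weaker alkene contact, and it took the weak opposing pull of the bromide as a good setting for a developing hydride. C3, benzylic and secondary, seemed to it to weaken the breaking bond, and the emerging alkene gained conjugation with the chlorinated aryl ring, while the distant pyridone and sulfoxide stayed spectators. It judged that the compactness of a first-row metal and the strong agostic attraction pointed to a small barrier, though the agostic minimum still had to give up some of its hold. It pictured the saddle with the hydrogen largely transferred.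

What does the calculation give for the start? C3-H3 is 1.22 Å in the first minimum, and in the first minimum Ni4-C3 stands at 2.11 Å. How far has the hydrogen travelled at the transition state? Ni4-H3 is 1.63 Å in the first minimum, 1.45 Å at the transition state and 1.44 Å in the second minimum. The guess for Ni4-H3 at the saddle point, 1.48 Å, lay 0.03 Å too long. The saddle-point length of C3-H3 is left out, as the method fixes it less well. What happens to the rest of the frame? Ni4-C5 goes from 1.88 Å in the first minimum to 1.99 Å in the transition structure. C5-C3 is 1.48 Å in the first minimum, 1.40 Å at the transition state and 1.36 Å in the second minimum. Ni4-C6 is 1.96 Å in the first minimum, 1.91 Å at the transition state and 1.86 Å in the second minimum, and Ni4-Br1 goes from 2.30 Å in the first minimum to 2.36 Å at the saddle and to 2.40 Å in the second minimum. On Ni4, C5 lies opposite C6 at the start and the former H3 opposite Br1 at the end, and no rearranged form was computed.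

OrbMol v2 was fitted to ωB97M-V/def2-TZVPD, and a small network taught at that level on like steps corrected its electronic energies. Electronic energies hold no zero-point energy, and a hydrogen moves in this step. Barriers count from the starting minimum, in gas-phase electronic energy. The path between the minima crosses a saddle point 2.4 kcal/mol above the start. A single initial conformer underlies the barrier. The end minus the start is -0.1 kcal/mol, too little to call one the lower. In one direction, forward or back, the barrier lies near the error of the method. On the barrier the forecaster gave 6.0 kcal/mol, which is 3.6 kcal/mol too high.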